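Question: how high is the barrier of the step `C[C:9](C(O)[CH:6]([OH:1])[CH:8]=O)=[O:2]>>C[C:9](C(O)[CH:6]=[O:1])([OH:2])[CH:8]=O` at each of three levels of theory, with all structures taken from one optimisation?

Answer. Two bonds have to be made and two have to be broken. C9-C8 forms and O2-H1 forms. C8-C6 breaks and O1-H1 breaks. Read from the drawn structures, the formyl group at C8 leaves C6 and is attached to the ketone carbon C9, while the hydroxyl hydrogen H1 passes from O1 to the ketone oxygen O2. C6-O1 rises to a double bond, so C6 ends as an aldehyde carbon. C9-O2 drops to a single bond, so C9 ends as a carbon bearing a hydroxyl group, a methyl group and the formyl group. The reactant is `CC(=O)C(O)C(O)C=O` and the product is `CC(O)(C=O)C(O)C=O`. At the saddle point the reacting atoms form a ring of six atoms. The saddle point and the minima on both sides of it were optimised at B3LYP-D3(BJ)/def2-SVP in the gas phase; every other level is a single point on those structures.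

Three things are open. How high is the barrier at the level of the optimisation? What do the other levels give for it? Which way, and by how much, does each of them differ from the optimisation's own level?

As a convention, energies are given in electronic energy at B3LYP-D3(BJ)/def2-SVP in the gas phase, unless something else is named, and a barrier is counted from the minimum at the reactant end of the path. For the barriers, the barrier in electronic energy above the minimum at the reactant end of the path in the gas phase, always with the saddle point and the minima on both sides as optimised at B3LYP-D3(BJ)/def2-SVP, comes to 56.2 kcal/mol at B3LYP-D3(BJ)/def2-SVP, 60.9 kcal/mol at M06-2X/def2-TZVP and 61.3 kcal/mol at ωB97M-V/def2-TZVP.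

The reaction energies come next, in the same order of levels. The level of the optimisation gives a 4.9 kcal/mol reaction energy in electronic energy between the minima at the two ends of the path at B3LYP-D3(BJ)/def2-SVP in the gas phase. The second level yields a 4.5 kcal/mol reaction energy in electronic energy between the minima at the two ends of the path at M06-2X/def2-TZVP//B3LYP-D3(BJ)/def2-SVP in the gas phase. The third has a 4.6 kcal/mol reaction energy in electronic energy between the minima at the two ends of the path at ωB97M-V/def2-TZVP//B3LYP-D3(BJ)/def2-SVP in the gas phase.

Now the shifts of the barrier. In electronic energy in the gas phase, the change from B3LYP-D3(BJ)/def2-SVP to M06-2X/def2-TZVP//B3LYP-D3(BJ)/def2-SVP raises the barrier, counted from the minimum at the reactant end of the path, by 4.7 kcal/mol. In electronic energy in the gas phase, the change from B3LYP-D3(BJ)/def2-SVP to ωB97M-V/def2-TZVP//B3LYP-D3(BJ)/def2-SVP raises the barrier, counted from the minimum at the reactant end of the path, by 5.1 kcal/mol.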